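`Fc1ccc([C:9]#[N+:4][O-:1])cc1.C1CC1[C:7]#[CH:3]>>Fc1ccc(-[c:9]2[n:4][o:1][cH:3][c:7]2C2CC2)cc1`

`Fc1ccc([C:9]#[N+:4][O-:1])cc1.Br[C:7]#[CH:3]>>Fc1ccc(-[c:9]2[n:4][o:1][cH:3][c:7]2Br)cc1`

Read from left to right, both reactions drawn here are of one class: each is a 1,3-dipolar cycloaddition of a nitrile oxide to an alkyne.

The single change between the two structures lies on the alkyne: the cyclopropyl member has a cyclopropyl group on C7, joined through one carbon of its three-membered ring, and the bromo member has a bromine atom there. The other reactant is the same nitrile oxide in both. In it, C9 carries a benzene ring with a fluorine atom para to C9 and is triple-bonded to N4. N4 bears a formal positive charge and is bonded to O1, which bears a formal negative charge. Each alkyne is terminal: C7 and C3 share a triple bond, and C3 carries a hydrogen atom.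

Two bonds form in each reaction, C9-C7 and O1-C3. The drawings show no bond breaking outright: C9-N4 and C7-C3 are triple in the reactants and ring bonds in the products. The varied group stands directly on a reacting atom, as C7 is one end of the new bond C9-C7. Each product is an isoxazole, a five-membered ring running O1, N4, C9, C7, C3 and carrying no formal charges. Its C9 bears the fluorophenyl group, its C3 keeps the hydrogen atom, and its C7 bears the cyclopropyl group in the cyclopropyl member and bromine in the bromo member.

The numbers compared are electronic energies in the gas phase; at 1.0 kcal/mol or less a gap counts as too close to call; a barrier means, for both members, the height above the separated molecules; one set of geometries, from B3LYP-D3(BJ)/def2-SVP, serves both levels.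

At B3LYP/def2-SVP one finds a barrier of 19.4 kcal/mol for the cyclopropyl member and of 18.2 kcal/mol for the bromo member: the two lie 1.2 kcal/mol apart, and the bromo member has the lower barrier.

The cyclopropyl member comes to a barrier of 11.8 kcal/mol at B3LYP-D3(BJ)/def2-SVP, the bromo member to one of 11.2 kcal/mol: 0.6 kcal/mol apart, and so too close to call.

Between B3LYP/def2-SVP and B3LYP-D3(BJ)/def2-SVP the two barriers move by -7.6 kcal/mol (the cyclopropyl member) and -7.0 kcal/mol (the bromo member); the bromo member's barrier less the cyclopropyl member's makes a gap of -1.2 kcal/mol before the change and of -0.6 kcal/mol after, a move of 0.6 kcal/mol.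

With 101 pairs of 82 reactions of this class counted, barriers move by 6.1 kcal/mol in the median, gaps by 0.5 kcal/mol, each taken without its sign; in eight of ten pairs the gap moves by 1.0 kcal/mol at most; counted over the 51 pairs whose gap is called at B3LYP/def2-SVP: the same order at B3LYP-D3(BJ)/def2-SVP in 40, the other order in none, too close to call in 11; this pair is one of those counted.

Turning to a further pair of the class, what the gap is at B3LYP/def2-SVP serves as the estimate at B3LYP-D3(BJ)/def2-SVP, and 1.0 kcal/mol is what eight of ten keep within; against a gap's 0.5 kcal/mol, a barrier's own median move is 6.1 kcal/mol: twice as much or more; these numbers leave aside how near either level comes to the truth.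

Worked on this pair: a move of 0.6 kcal/mol, within the 1.0 kcal/mol that eight of ten keep; and the order that is called at B3LYP/def2-SVP cannot be called at B3LYP-D3(BJ)/def2-SVP.

How often such an estimate holds was counted on some computed cases of the class; for further cases it may hold less often.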